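What can be read off the drawing before any number is asked for? The reactant is `N/[C:3](=[N:7]/[NH2:1])[O:6]O`. Its carbon C3 carries an amino group, the hydroperoxy group through O6, and a double bond to N7. N7 is joined to N1, the terminal nitrogen, and N1 bears H1. On the product side stand `[H]/[N:1]=[N:7]/[C-:3]=[NH2+]` and `O[OH:6]`. So three bonds have to be dealt with: C3-O6 breaks, N1-H1 breaks, and O6-H1 forms. The reacting atoms H1, N1, N7, C3 and O6 form a ring of five atoms at the transition state. The carbon left behind is drawn with a negative formal charge, next to a positively charged nitrogen.

What would one think from the structures alone? The forecaster reasoned that the amino group would push electron density onto the carbon as the carbon-oxygen bond lengthens. It reasoned that the oxygen would have to become basic enough through this stretching, and that only then would it pull the hydrogen off the nitrogen. The forecaster concluded that the path should therefore run in two stages through a single transition state. Within the hydrogen transfer itself, the forecaster pictured the hydrogen as roughly shared, so that the two bonds to hydrogen would change together. The forecaster argued that the elimination should be strongly uphill because a carbene is made, and that the transition state should therefore lie late. The forecaster thought that cutting two bonds with no outside base to help should also cost a good deal of energy.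

Before any figure can be weighed, its conventions have to be known. For the energies, the level is B3LYP-D3(BJ)/def2-SVP in the gas phase and the energies are given in electronic energy, unless something else is named; a barrier is counted from the minimum at the reactant end of the path. For the bonds, bond orders are Wiberg bond orders in the IAO basis.

Where do the three bonds stand at a point in the lower part of the stretch, and what has been paid there? The thing to look at is the distance from O6 to H1 beside the length of the bond from carbon to oxygen: at 27% of the stretch of the path in which the bonds change the electronic energy at B3LYP-D3(BJ)/def2-SVP in the gas phase is 29.0 kcal/mol above the minimum at the reactant end of the path, with O6-H1 at 1.81 Å (bond order 0.06), C3-O6 at 1.75 Å (0.65), N1-H1 at 1.02 Å (0.83).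

What needs to be known next is where the top of the path lies. In the calculation, the transition state lies at 63% of the stretch of the path in which the bonds change. On that position: the blind forecast that the transition state would be late does not hold: judged by how far the bond changes have come, the transition state is central.

Does the hydrogen leave one atom as it arrives at the other? The forecast that the two bonds would change together along the path holds: along the path O6-H1 and N1-H1 change together. And the profile as a whole? As to its shape, the forecast that the path would run in two stages does not hold: the path runs in one stage.

How high is the top? The path's own level yields a barrier in electronic energy above the minimum at the reactant end of the path at B3LYP-D3(BJ)/def2-SVP in the gas phase that comes to 48.4 kcal/mol. A second level on the same geometry returns a barrier in electronic energy above the minimum at the reactant end of the path at ωB97M-V/def2-TZVP//B3LYP-D3(BJ)/def2-SVP in the gas phase that comes to 56.2 kcal/mol. Concerning the height, the blind forecast of 40.0 kcal/mol for the barrier in electronic energy above the minimum at the reactant end of the path at B3LYP-D3(BJ)/def2-SVP in the gas phase lies 8.4 kcal/mol under the calculated value.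

What remains to be asked is where the atoms have come to rest at the product end, and what energy is kept there. The hydrogen now belongs with the oxygen, and the separation of C3 from O6 is the number to check: at 100% of the stretch of the path in which the bonds change the electronic energy at B3LYP-D3(BJ)/def2-SVP in the gas phase is 39.1 kcal/mol above the minimum at the reactant end of the path, with O6-H1 at 1.01 Å (bond order 0.70), C3-O6 at 2.46 Å (0.05), N1-H1 at 1.68 Å (0.17).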